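On seeing `CCOc1cc[n:3]cc1.C=CC[CH2:1][Br:6]>>C=CC[CH2:1][n+:3]1ccc(OCC)cc1.[Br-:6]`, the forecaster thought of a ring nitrogen attacking a carbon that bears bromine. As drawn, from left to right, this step is a Menshutkin-type alkylation of an azine at nitrogen by an alkyl halide. Partner A is `CCOc1cc[n:3]cc1`, which bears N3, and partner B is `C=CC[CH2:1][Br:6]`, which bears C1 and Br6. The ring of partner A has six atoms, with the nitrogen opposite the carbon that carries the ethoxy group. In partner B, C1 is a methylene carbon joined to Br6, and one further methylene carbon separates it from the terminal double bond. The structures fix the bookkeeping: N3-C1 is the new bond, C1-Br6 breaks in the same step, the ring becomes a cation with its formal charge on N3, and Br6 leaves as a free bromide anion.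

The forecaster reasoned that the ethoxy group should push electron density onto the ring nitrogen. It expected this push to make N3 a better nucleophile and to lower the barrier. The forecaster reasoned that the alkene should act as a plain alkyl substituent, because the double bond is attached to C1 only through another carbon. C1 was thought to behave like an ordinary primary carbon bearing bromine. The forecaster assumed that bromide should be a good leaving group, and that the surrounding medium should stabilise the charge-separated transition state. From these points it settled on a definite barrier above the complex of the two partners. The forecaster expected C1-Br6 to be stretched beyond its normal length at the transition state, and N3-C1 to be still long there. It concluded that the transition state should be central, with both bonds partly made and partly broken.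

The calculation takes up these questions one at a time, and the shape of the path comes to hand immediately. The path has a single stage. Now the bond that breaks. Its starting point in the calculation is C1-Br6 measuring 2.00 Å at the reactant end of the path, and the optimised saddle point has C1-Br6 measuring 2.44 Å at the transition state. The forecast of 2.45 Å for C1-Br6 came out 0.01 Å too long, which counts as a hit. The new bond is the second length in question, and the same structure has N3-C1 measuring 2.26 Å. The forecast of 2.05 Å for N3-C1 came out 0.21 Å too short. The path closes with N3-C1 measuring 1.48 Å at the product end of the path. The three reacting atoms make an angle N3-C1-Br6 of 163° at the transition state.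

How far have the two bonds come at the saddle point? By bond order is meant the Wiberg bond order in the IAO basis, by charge the IAO charge, at B3LYP-D3(BJ)/ma-def2-SVP (with p functions on hydrogen). The structure carries an N3-C1 bond order of 0.27 at the transition state and a C1-Br6 bond order of 0.52. N3-C1 stands at 28% of its change in bond order, and C1-Br6 stands at 45% of its change in bond order. On average the two forming and breaking bonds stand at 37% of their change in bond order, and the calculation adds a synchronicity of 0.77 at the transition state. The blind forecast that the transition state would be central does not hold: the saddle point is early.

The charges come next. The three reacting atoms begin with a charge of -0.36 e on N3 at the reactant end of the path, a charge of -0.24 e on C1 and a charge of -0.15 e on Br6. They move on to a charge of -0.23 e on N3 at the transition state, a charge of -0.08 e on C1 and a charge of -0.59 e on Br6. Between the partners, partner A has given up 0.22 e of charge at the transition state, and partner B has taken up 0.22 e of charge at the transition state.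

The frontier orbitals offer two pairings. One of them joins the HOMO of partner A at -7.0 eV at B3LYP-D3(BJ)/ma-def2-SVP (with p functions on hydrogen) with the LUMO of partner B at -0.6 eV at B3LYP-D3(BJ)/ma-def2-SVP (with p functions on hydrogen). The opposite pairing joins the HOMO of partner B at -7.4 eV at B3LYP-D3(BJ)/ma-def2-SVP (with p functions on hydrogen) with the LUMO of partner A at -0.8 eV at B3LYP-D3(BJ)/ma-def2-SVP (with p functions on hydrogen). The gap from the HOMO of partner A to the LUMO of partner B at B3LYP-D3(BJ)/ma-def2-SVP (with p functions on hydrogen), 6.5 eV, and the gap from the HOMO of partner B to the LUMO of partner A at B3LYP-D3(BJ)/ma-def2-SVP (with p functions on hydrogen), 6.5 eV, are about the same.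

What remains is the energy of the step. Energies are given in electronic energy at ωB97M-V/def2-TZVP//B3LYP-D3(BJ)/ma-def2-SVP (with p functions on hydrogen) in a conductor-like polarizable continuum model of acetonitrile, unless something else is named, and a barrier is counted from the complex of the two partners; the geometries were optimised in that medium too. The price of reshaping the two partners comes first. The electronic distortion energy of partner A at B3LYP-D3(BJ)/ma-def2-SVP (with p functions on hydrogen) in a conductor-like polarizable continuum model of acetonitrile, 1.1 kcal/mol, is smaller than that of partner B, 18.6 kcal/mol. Against that price stands an electronic interaction energy of -8.2 kcal/mol between the two distorted partners at the transition state at B3LYP-D3(BJ)/ma-def2-SVP (with p functions on hydrogen) in a conductor-like polarizable continuum model of acetonitrile. The 1.1 kcal/mol of electronic energy to distort partner A, the 18.6 kcal/mol of electronic energy to distort partner B and the electronic interaction energy of -8.2 kcal/mol between them add up to the barrier of 11.5 kcal/mol in electronic energy above the separated molecules at B3LYP-D3(BJ)/ma-def2-SVP (with p functions on hydrogen) in a conductor-like polarizable continuum model of acetonitrile. Across the whole step, the calculation arrives at a reaction energy of -24.1 kcal/mol in electronic energy between the minima at the two ends of the path at ωB97M-V/def2-TZVP//B3LYP-D3(BJ)/ma-def2-SVP (with p functions on hydrogen) in a conductor-like polarizable continuum model of acetonitrile. The height of the saddle point comes out as a 19.4 kcal/mol barrier in electronic energy above the complex of the two partners at ωB97M-V/def2-TZVP//B3LYP-D3(BJ)/ma-def2-SVP (with p functions on hydrogen) in a conductor-like polarizable continuum model of acetonitrile. The blind forecast of 21.0 kcal/mol for the barrier in electronic energy above the complex of the two partners at ωB97M-V/def2-TZVP//B3LYP-D3(BJ)/ma-def2-SVP (with p functions on hydrogen) in a conductor-like polarizable continuum model of acetonitrile came out 1.6 kcal/mol too high, which counts as a hit.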